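Look at the two partners as drawn, `N#Cc1cccc([N:6]=[N+:5]=[N-:1])c1` and `C[C:4]#[C:8]c1ccoc1`. What sits on the reacting atoms? In the azide, N6 carries the benzene ring with the cyano group, N5 is the middle nitrogen with the formal plus charge, and N1 is the bare end with the formal minus charge. In the alkyne, C4 carries the methyl group and C8 carries the furan ring. So each partner has two different ends, and you can see at once that they can meet in two ways.

Take the one way, path 1: `N#Cc1cccc([N:6]=[N+:5]=[N-:1])c1.C[C:4]#[C:8]c1ccoc1>>C[c:4]1[n:6](-c2cccc(C#N)c2)[n:5][n:1][c:8]1-c1ccoc1`. Two bonds form, N6-C4 and N1-C8. That puts the methyl group on the carbon beside the nitrogen that bears the benzene ring, and the product is `Cc1c(-c2ccoc2)nnn1-c1cccc(C#N)c1`. Now take the other way, path 2: `N#Cc1cccc([N:6]=[N+:5]=[N-:1])c1.C[C:4]#[C:8]c1ccoc1>>C[c:4]1[n:1][n:5][n:6](-c2cccc(C#N)c2)[c:8]1-c1ccoc1`. Again two bonds form, this time N6-C8 and N1-C4. Now the furan ring stands on the carbon beside that nitrogen, in `Cc1nnn(-c2cccc(C#N)c2)c1-c1ccoc1`.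

What do the two paths share? On either path, the three nitrogens and the two alkyne carbons close a ring of five atoms. N5 forms no new bond on either path, and it ends up between N6 and N1 in the ring. The cyano group and the furan oxygen take part in no new bond at all. What differs is which end meets which end. That leaves you with three open questions. How far has each path come at its transition state? How high is each barrier? And what sets the two transition states apart?

A word on terms: by bond order is meant the Wiberg bond order in the IAO basis, by charge the IAO charge, at B3LYP-D3(BJ)/def2-SVP. How far along is the reaction at the saddle point? The transition state is early in both paths.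

Stand at the transition state of path 1. C4, with its methyl group, is the carbon bonding to N6, and C8, with the furan ring, is the carbon bonding to N1. What charge do these two carbons carry there? The calculation assigns 0.00 e on C4 at the transition state of path 1 and -0.06 e on C8. Now go over to path 2, where the partners are swapped: C8 bonds to N6 and C4 bonds to N1. Here the optimised structure has -0.03 e on C8 at the transition state of path 2 and -0.02 e on C4.

Now for the energies. What follows is electronic energy at ωB97M-V/def2-TZVP on geometries from B3LYP-D3(BJ)/def2-SVP in the gas phase, with each barrier counted from the separated molecules, wherever nothing else is named. How do the two products compare? The reaction energy in electronic energy between the separate, relaxed molecules of the two sides at ωB97M-V/def2-TZVP//B3LYP-D3(BJ)/def2-SVP in the gas phase on path 2, -70.0 kcal/mol, and that on path 1, -70.1 kcal/mol, are about the same. And the two barriers? Going from path 2 to path 1 raises the barrier in electronic energy above the separated molecules at ωB97M-V/def2-TZVP//B3LYP-D3(BJ)/def2-SVP in the gas phase by 2.2 kcal/mol, from 18.9 kcal/mol to 21.1 kcal/mol. That gives the verdict for this pair: path 2 is favoured over path 1, of the paths computed.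

What, then, sets the two transition states apart? Begin with what they have in common: the two paths are about the same in the mean share of their change in bond order that the two forming bonds have made, the charge on N6 and the charge on N1, all at the transition state. A measure that does part them is the synchronicity. The synchronicity at the transition state of path 1, 0.87, is larger than that at the transition state of path 2, 0.79. And the barriers from the method that produced the geometries? The barrier in electronic energy above the separated molecules at B3LYP-D3(BJ)/def2-SVP in the gas phase on path 1, 15.2 kcal/mol, is higher than that on path 2, 12.6 kcal/mol.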